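Which groups sit on or next to the reacting atoms? In the diazo compound `CC(=O)[C:5](C)=[N+:3]=[N-:7]`, C5 carries a methyl group and an acetyl group, whose carbonyl carbon is bonded directly to C5. C5 bears no hydrogen. From C5 the chain runs on to N3 and ends at N7, with the formal positive charge on N3 and the formal negative charge on N7. In the alkyne `C[C:8]#[C:9]Br`, the triple bond joins C8 and C9. C8 carries a methyl group and C9 a bromine atom.

What does the step make of these two molecules? The reaction as drawn is `CC(=O)[C:5](C)=[N+:3]=[N-:7].C[C:8]#[C:9]Br>>CC(=O)[C@:5]1(C)[N:3]=[N:7][C:8](C)=[C:9]1Br`.

As drawn, from left to right, this step is a 1,3-dipolar cycloaddition of a diazo compound to an alkyne.

Which new bonds appear? Two bonds form, C5-C9 and N7-C8. The carbon with the acetyl group is joined to the carbon with the bromine atom, and the end nitrogen of the chain is joined to the carbon with the methyl group.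

What happens to the bonds already there? C5-N3 drops to a single bond, and C9-C8 drops to a double bond. The formal charges on N3 and N7 are gone in the product. Every atom of both molecules stays in that product.

What does the product look like? In `CC(=O)[C@:5]1(C)[N:3]=[N:7][C:8](C)=[C:9]1Br` a ring of five atoms runs through C5, N3, N7, C8 and C9, with double bonds between N3 and N7 and between C8 and C9. C5 now has four different neighbours: the acetyl group, the methyl group, N3 and C9. It is drawn with a defined configuration. N3 lies between C5 and N7, and N7 lies between N3 and C8. C8 keeps its methyl group and now has N7 as a neighbour. C9 keeps its bromine atom and now has C5 as a neighbour.

What shape do the reacting atoms take on the way? At the saddle point, C5, N3, N7, C8 and C9 form a ring of five atoms. How far have C5-C9 and N7-C8 come there, and where does this step stand among its like?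

At B3LYP-D3(BJ)/def2-SVP in the gas phase: electronic energies, counted from the complex of the two partners; a bond's progress is the share made of its change in Wiberg bond order between the path's two ends. 19.9 kcal/mol is the barrier, -44.3 kcal/mol the reaction energy. The saddle point has C5-C9 at 2.30 Å (bond order 0.27) and N7-C8 at 2.27 Å (bond order 0.26). At the saddle point the two forming bonds have come 25% of their way on the mean; its class, 233 steps computed alike, has a median of 27%, with eight of ten from 23% to 30%: this step lies inside that span. These steps split at their median reaction energy, -44.0 kcal/mol: the more downhill half has its saddle points at a median of 25%, the other half at 28%: in this class the bonds have come less far at the saddle points of the more downhill steps; this step is of the more downhill half. Taken class by class, 87 classes computed alike: the classes' saddle points lie at a median of 27% in the third with the most downhill median reaction energies (-107.9 kcal/mol to -31.5 kcal/mol), 39% in the middle third, 51% in the third at the uphill end (-9.5 kcal/mol to +39.7 kcal/mol); this step's class, at -44.0 kcal/mol, belongs to the first third; for related steps textbooks know this direction, the more downhill the earlier the saddle point, as the Hammond postulate. Within 4 points of the median of this step's class: there lie eight of ten or more of its steps, and so much a next step of the class has to allow for; less far the more downhill that next step is.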